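`C[C@H]1CCn2nc(COc3ccccc3)cc2[C:6]1=[O:3].[IrH+:4]1<-2<-3<-4<-5(<-[c-]6(C)[c]5(C)[c]2([c]4([c]63C)C)C)<-[NH:1](CC[O:7]1)C`

A: The phenoxymethyl group on the pyrazole, the methyl group on the fused ring, and the carbon ring held by Ir4 all appear unchanged on both sides of this step: `C[C@H]1CCn2nc(COc3ccccc3)cc2[C:6]1=[O:3].[IrH+:4]1<-2<-3<-4<-5(<-[c-]6(C)[c]5(C)[c]2([c]4([c]63C)C)C)<-[NH:1](CC[O:7]1)C>>C[C@H]1CCn2nc(COc3ccccc3)cc2[C@H:6]1[OH:3].[Ir+:4]<-1<-2<-3<-45(<-[c]6(C)[c]4([c]3(C)[c]2(C)[c-]16C)C)[N:1](CC[O:7]5)C`. The neural network potential OrbMol v2 provided both energies and geometries.

B: What sits on the metal before anything moves?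

A: At the start Ir4 carries pentamethylcyclopentadienyl and an amino alkoxide. Read the drawing further and you find H4 on Ir4, and H1 on N1, which also carries a methyl group and an ethylene bridge running to O7.

B: And the organic partner?

A: It is a ketone. C6 carries O3 by a double bond, and C6 belongs to the ring fused to the pyrazole, between a pyrazole carbon and the carbon bearing the methyl group.

B: Which atoms change partners?

A: As the drawing has it, C6-H4 and O3-H1 form, and Ir4-H4 and N1-H1 break. What happens here is the reduction of a carbonyl group by an iridium hydride and the amine bound beside it. In the end structure C6 is a stereocentre, drawn with a defined hand, beside the methyl-bearing stereocentre present from the start, and Ir4 still sits in its ring with N1 and O7.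

B: What charge does the system carry, and do the partners drift apart?

A: The whole is neutral, as the charges drawn on the metal and on its ring cancel. At the start and at the end the two molecules form a single complex.

B: How far does the hydride travel?

A: Ir4-H4 is 1.60 Å at the outset and 1.95 Å at the top. At the top C6-H4 is 1.21 Å, at the finish 1.10 Å.

B: And the proton?

A: At the outset N1-H1 is 1.02 Å, at the top 1.13 Å. O3-H1 is 0.98 Å at the finish.

B: What about O3-H1 at the top?

A: The saddle-point length of O3-H1 is left out, as the method fixes it less well.

B: How does the top look, then?

A: At the saddle point the hydride lies nearer to carbon than to the metal but still bridges both, and the proton is on the move. The angle Ir4-H4-C6 is 155° at the top. At the top the angle N1-H1-O3 comes to 171°.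

B: What happens to the carbonyl and to the hold of the metal on its ligand?

A: O3-C6 is 1.22 Å at the outset, 1.32 Å at the top and 1.41 Å at the finish. Ir4-N1 is 2.11 Å at the top, against 2.16 Å at the outset and 1.97 Å at the finish. Ir4-O7 passes from 2.06 Å at the outset to 2.01 Å at the top and to 1.97 Å at the finish.

B: Now the energies?

A: OrbMol v2 was fitted to ωB97M-V/def2-TZVPD, and a small network trained at that level on like steps corrected the electronic energies.

B: What does the climb cost?

A: Gas-phase electronic energy is meant, counted from the first minimum. This step carries a 13.8 kcal/mol barrier. A single arrangement and conformer of the partners was followed, and a lower one is not ruled out.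

B: And the balance of the step?

A: End minus start comes to 0.2 kcal/mol, and the two count as level. Electronic energies hold no zero-point energy, and a hydrogen moves in this step.

B: What of the rest of the cycle?

A: Just this one step of the cycle was computed.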